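A student asks: when the silyl group on this fluorophenyl cyclopentadiene shifts around the ring, where can it land, and how high is the barrier for each landing site?

Let us start with the drawing, `Fc1cccc([C:1]2=[CH:8][CH:7]=[CH:5][C@H:9]2[SiH3:2])c1`, and take the labels slowly. The ring has five carbons. C9 is the one ring carbon with four single bonds: it carries the silyl group, a hydrogen and its two ring neighbours. On one side of it stands C1, which carries the fluorophenyl ring and is double-bonded to C8. On the other side stands C5, which carries a hydrogen and is double-bonded to C7. C7 and C8 are joined by a single bond in the drawing. Both neighbours of C9 are the end of a double bond, and the calculation follows silicon to each of them.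

Path 1 sends silicon to the neighbour with the hydrogen: `Fc1cccc([C:1]2=[CH:8][CH:7]=[CH:5][C@H:9]2[SiH3:2])c1>>Fc1cccc([C:1]2=[CH:9][C@H:5]([SiH3:2])[CH:7]=[CH:8]2)c1`. Here Si2-C5 forms and Si2-C9 breaks. C9-C1 rises to a double bond and C7-C8 rises to a double bond, while C5-C7 drops to a single bond and C8-C1 drops to a single bond.

Path 2 sends silicon to the neighbour with the fluorophenyl ring: `Fc1cccc([C:1]2=[CH:8][CH:7]=[CH:5][C@@H:9]2[SiH3:2])c1>>Fc1cccc([C@@:1]2([SiH3:2])[CH:8]=[CH:7][CH:5]=[CH:9]2)c1`. Here Si2-C1 forms and Si2-C9 breaks. C9-C5 rises to a double bond and C8-C7 rises to a double bond, while C1-C8 drops to a single bond and C7-C5 drops to a single bond. So the two paths break the same bond and differ in the carbon that receives silicon. The reactants drawn for the two paths are mirror images, but either enantiomer can take either path.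

What would one expect from these structures alone? The forecaster pictured silicon bridging C9 and the receiving carbon in each transition state. The forecaster assumed that the fluorophenyl ring would delocalise negative charge to a similar degree on both paths. It reasoned that the electronic difference between the paths would be small. The forecaster expected that on path 2 the silyl group would press against the ortho hydrogens of the ring as the new bond formed. It expected the ring to twist on that path and give up some conjugation. It thought that on path 1 the receiving carbon would be open and the ring would stay conjugated throughout. The forecaster expected that path 1 would have the lower barrier. It guessed a figure for the gap between the two barriers too.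

To read the energies, note that barriers are counted from the reactant at its lowest located minimum; unless something else is named they are given in electronic energy, in the gas phase, at ωB97M-V/def2-TZVP//B3LYP-D3(BJ)/def2-SVP. Concerning the two barriers, the blind forecast that path 1 would have the lower barrier holds: the barrier in electronic energy above the reactant at its lowest located minimum at ωB97M-V/def2-TZVP//B3LYP-D3(BJ)/def2-SVP in the gas phase on path 1, 12.5 kcal/mol, is lower than that on path 2, 14.5 kcal/mol. The blind forecast of 2.5 kcal/mol for the gap by which path 1 would lie below the other, both barriers taken in electronic energy above the reactant at its lowest located minimum at ωB97M-V/def2-TZVP//B3LYP-D3(BJ)/def2-SVP in the gas phase, came out 0.5 kcal/mol too large, which counts as a hit.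

Setting the two paths beside each other, the barrier in electronic energy above the reactant at its lowest located minimum at ωB97M-V/def2-TZVP//B3LYP-D3(BJ)/def2-SVP in the gas phase of path 2 lies 2.0 kcal/mol above that of path 1. Path 1 is favoured over path 2, of the paths computed.

Now look at the transition states themselves, where silicon is passing from C9 to its neighbour. Here the bond orders are of Wiberg's kind, in the IAO basis, at B3LYP-D3(BJ)/def2-SVP. Take the new bond on path 1: Si2-C5 has covered 52% of the way to its product bond order at the transition state of path 1. Path 2 makes its new bond to a different carbon, and Si2-C1 has covered 53% of the way to its product bond order at the transition state of path 2. As for the place of the saddle point along each path, the transition state is central in both paths. The two paths are about the same in the mean share of their change in bond order that the two forming and breaking bonds have made, the share of its change in bond order that Si2-C9 has made and the synchronicity, all at the transition state.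

The two products differ in plain view. In `Fc1cccc(C2=C[C@H]([SiH3])C=C2)c1` silicon sits on a ring carbon that also bears a hydrogen, and the fluorophenyl ring stands on a carbon of a double bond. In `Fc1cccc(C2([SiH3])C=CC=C2)c1` one ring carbon bears both silicon and the fluorophenyl ring. For these two end points, the reaction energy in electronic energy between the separate, relaxed molecules of the two sides at ωB97M-V/def2-TZVP//B3LYP-D3(BJ)/def2-SVP in the gas phase on path 1, 0.7 kcal/mol, is lower than that on path 2, 5.3 kcal/mol.

The optimised structures carry barriers of their own, and the barrier in electronic energy above the reactant at its lowest located minimum at B3LYP-D3(BJ)/def2-SVP in the gas phase on path 1, 14.6 kcal/mol, is lower than that on path 2, 17.1 kcal/mol.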